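`CC(=O)[CH:1]([C:6](C)=[O:2])[SiH3:8]>>CC(=O)/[CH:1]=[C:6](\C)[O:2][SiH3:8]`

`C[C:6](=[O:2])[C@@H:1](c1ccncc1)[SiH3:8]>>C/[C:6]([O:2][SiH3:8])=[CH:1]\c1ccncc1`

One class holds both reactions shown: taken from left to right as drawn, either one is a 1,3-shift of a silyl group from carbon to oxygen.

One group separates the two structures: the acetyl member has an acetyl group on C1 where the 4-pyridyl member has a 4-pyridyl ring. Note for later: the acetyl member's reactant carries two acetyl groups on C1, and the changed group is the one without labels, since C6 and O2 belong to the reacting one.

Left-hand side, both members: C1 carries a hydrogen, the changed group, the silyl group through Si8, and the carbonyl carbon C6, which is double-bonded to O2. Right-hand side, both members: the silyl group stands on O2, and C6 is joined to C1 by a double bond and to O2 by a single bond.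

Bond changes, same for both members: Si8-O2 forms and Si8-C1 breaks. C1-C6 rises to a double bond, and C6-O2 drops to a single bond.

The changed group stands directly on C1, an atom whose bonds change, on both sides of each reaction. The acetyl member attaches it through its carbonyl carbon, the 4-pyridyl member through the ring carbon opposite the ring nitrogen. That carbonyl oxygen and that ring nitrogen lie further off.

A reaction energy is, for both members, the difference between the reactant and the product, each at its lowest located minimum, left-hand side subtracted from right-hand side; the level B3LYP-D3(BJ)/def2-SVP and electronic energy are common to the four reaction energies; lower means more negative or less positive, and a lower member is named only where the two differ by more than 1.0 kcal/mol; the structures of reactants and products were optimised once, in the gas phase, and both media use them.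

In the gas phase the reaction energy of the acetyl member is -11.9 kcal/mol and that of the 4-pyridyl member -8.5 kcal/mol: a difference of 3.4 kcal/mol, and the acetyl member lies lower.

The acetyl member has a reaction energy of -10.9 kcal/mol in a conductor-like polarizable continuum model of toluene, the 4-pyridyl member one of -7.4 kcal/mol; the difference comes to 3.5 kcal/mol, and the lower value belongs to the acetyl member.

Run the 4-pyridyl member's reaction forwards and the acetyl member's backwards, on paper: the energy of that exchange is the 4-pyridyl member's reaction energy less the acetyl member's.

The step from the gas phase to the conductor-like model of toluene changes the reaction energy of the acetyl member by +1.0 kcal/mol and that of the 4-pyridyl member by +1.1 kcal/mol; that takes the difference from +3.4 kcal/mol to +3.5 kcal/mol: a change of 0.1 kcal/mol.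

In this class, where 196 pairs of 185 reactions are counted, 0.2 kcal/mol is the median size of a difference's change, 1.0 kcal/mol that of a reaction energy's shift; in eight pairs out of ten the change is 0.4 kcal/mol or less; of 145 pairs with a lower member in the gas phase, that member is still the lower in the conductor-like model of toluene in 143, the other one in none, and the call is too close in 2; that count includes this pair.

In the case of one more pair from this class, take the difference as it stands in the gas phase and use that value in the conductor-like model of toluene: eight pairs out of ten stay within 0.4 kcal/mol; the lower member stays the lower in 143 of 145 pairs that can be ranked; one reaction energy alone shifts by 1.0 kcal/mol in the median, at least double the 0.2 kcal/mol of a difference; agreement between the two settings is counted; the accuracy of the continuum model is a separate matter.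

In this pair the difference changes by 0.1 kcal/mol, within the rule's 0.4 kcal/mol; the acetyl member stays the lower member, in the gas phase and in the conductor-like model of toluene.

How often such an estimate holds was counted on some computed cases of the class; for further cases it may hold less often.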